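Both molecules are rings of five atoms, `CC(=O)[C:3]1=[CH:6][C@H:4](C)[S:9](=O)(=O)[CH2:1]1` for the acetyl member and `C[C@@H:4]1[CH:6]=[C:3](F)[CH2:1][S:9]1(=O)=O` for the fluoro member. S9 carries two oxygens and is bonded to C1 and C4. C4 carries a methyl group in both members, and C1 is a methylene carbon. C3 and C6 share the ring's double bond. The bonds C4-S9 and C1-S9 break, and sulfur dioxide leaves the ring.

What differs? The group on C3 is an acetyl group in one member and a fluoro group in the other. C3 has no bond to S9. It is bonded to C1, one of the two carbons that part from sulfur.

What would one expect from these structures alone? The forecaster reasoned that the acetyl group would extend its conjugation over the growing diene at the transition state. The forecaster thought this added delocalization should lower the barrier. The fluoro group was thought to give the transition state no comparable stabilization. The forecaster concluded that the acetyl member would have the lower barrier. It guessed a figure for the gap as well.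

For the energies that come next, barriers are counted from the reactant at its lowest located minimum; unless something else is named they are given in electronic energy, in the gas phase, at ωB97M-V/def2-TZVP//B3LYP-D3(BJ)/def2-SVP. On the order of the pair, the blind forecast that the acetyl member would have the lower barrier does not hold: the barrier in electronic energy above the reactant at its lowest located minimum at ωB97M-V/def2-TZVP//B3LYP-D3(BJ)/def2-SVP in the gas phase for the fluoro member, 31.2 kcal/mol, is lower than that for the acetyl member, 32.9 kcal/mol. The blind forecast of 1.5 kcal/mol for the gap by which the acetyl member would lie below the other, both barriers taken in electronic energy above the reactant at its lowest located minimum at ωB97M-V/def2-TZVP//B3LYP-D3(BJ)/def2-SVP in the gas phase, came out 3.2 kcal/mol too large.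

What does the change on C3 do to the barrier? Going from the acetyl group to the fluoro group, the barrier in electronic energy above the reactant at its lowest located minimum at ωB97M-V/def2-TZVP//B3LYP-D3(BJ)/def2-SVP in the gas phase of the fluoro member lies 1.7 kcal/mol below that of the acetyl member.

What does each transition state look like? C1-S9 at the transition state of the acetyl member, 2.14 Å, is shorter than C4-S9, 2.47 Å, and C1-S9 at the transition state of the fluoro member, 2.17 Å, is shorter than C4-S9, 2.41 Å. Along the path, the transition state is central in both members.

How far has each bond changed? For that question, bond orders are Wiberg bond orders in the IAO basis, at B3LYP-D3(BJ)/def2-SVP. Take C1-S9, the bond at the carbon beside the group on C3: the share of its change in bond order that C1-S9 has made at the transition state of the acetyl member, 40%, and that at the transition state of the fluoro member, 44%, are about the same. Then comes C4-S9, the bond at the carbon that bears the methyl group: the share of its change in bond order that C4-S9 has made at the transition state of the fluoro member, 59%, is smaller than that at the transition state of the acetyl member, 67%. Within one member, C4-S9 is further along than C1-S9 at the transition state of the acetyl member.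

Where does the step end? It ends at sulfur dioxide and a diene, `C=C(/C=C/C)C(C)=O` from the acetyl member and `C=C(F)/C=C/C` from the fluoro member. In the calculation, the reaction energy in electronic energy between the separate, relaxed molecules of the two sides at ωB97M-V/def2-TZVP//B3LYP-D3(BJ)/def2-SVP in the gas phase for the acetyl member, 20.2 kcal/mol, is higher than that for the fluoro member, 13.1 kcal/mol.

Back at the transition state, the bond at the methyl-bearing carbon remains to be set side by side in length: C4-S9 at the transition state of the acetyl member, 2.47 Å, is longer than that bond at the transition state of the fluoro member, 2.41 Å. And the C4-S9 distance at the transition state, does it go along with the barrier here?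

In this pair the lower barrier in electronic energy above the reactant at its lowest located minimum at ωB97M-V/def2-TZVP//B3LYP-D3(BJ)/def2-SVP in the gas phase goes with the shorter C4-S9 distance at the transition state.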